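`CC[C:8]1(C)[NH:4][NH:9]1`

Both molecules are three-membered rings of two nitrogens, N4 and N9, and one carbon, with one hydrogen on each nitrogen. In `CC[C:8]1(C)[NH:4][NH:9]1` the ring carbon, C8, bears a methyl group and an ethyl group. In `C[C:8]1(CO)[NH:9][NH:4]1` C8 bears a methyl group and a hydroxymethyl group. Nothing else differs.

What happens to such a ring? The ethyl member runs as `CC[C:8]1(C)[NH:4][NH:9]1>>[H]/[N:4]=[NH+:9]\[C-:8](C)CC`, and the hydroxymethyl member as `C[C:8]1(CO)[NH:9][NH:4]1>>[H]/[N:4]=[NH+:9]\[C-:8](C)CO`. C8-N4 breaks and N4-N9 rises to a double bond. The drawn product is an open chain with a formal negative charge on C8 and a formal positive charge on N9. The group that varies stands on C8, an atom of the breaking bond.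

What should that one change do to the barrier? The forecaster reasoned that each group matters through its treatment of the charge developing on C8. The forecaster argued that an ethyl group has no way to stabilize that charge. The oxygen of the hydroxymethyl group should pull electron density away from C8 through the bonds. Its hydroxyl hydrogen could also turn toward the lone pair building on C8 and give the opening ring a contact that the ethyl member would lack. The forecaster expected both effects to point the same way and the hydroxymethyl member to have the lower barrier. It guessed a size for the gap as well.

Barriers are counted from the minimum at the reactant end of the path; unless something else is named they are given in electronic energy, in the gas phase, at ωB97M-V/def2-TZVP//B3LYP-D3(BJ)/def2-SVP. The blind forecast that the hydroxymethyl member would have the lower barrier holds: the barrier in electronic energy above the minimum at the reactant end of the path at ωB97M-V/def2-TZVP//B3LYP-D3(BJ)/def2-SVP in the gas phase for the ethyl member, 47.1 kcal/mol, is higher than that for the hydroxymethyl member, 41.4 kcal/mol. Now the size of the gap. The blind forecast of 4.0 kcal/mol for the gap by which the hydroxymethyl member would lie below the other, both barriers taken in electronic energy above the minimum at the reactant end of the path at ωB97M-V/def2-TZVP//B3LYP-D3(BJ)/def2-SVP in the gas phase, came out 1.7 kcal/mol too small, which counts as a hit. In the calculation, the barrier in electronic energy above the minimum at the reactant end of the path at ωB97M-V/def2-TZVP//B3LYP-D3(BJ)/def2-SVP in the gas phase of the ethyl member lies 5.7 kcal/mol above that of the hydroxymethyl member.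

How far has the breaking bond come at each transition state? Bond orders are Wiberg bond orders in the IAO basis, at B3LYP-D3(BJ)/def2-SVP. The share of its change in bond order that C8-N4 has made at the transition state of the ethyl member, 77%, is smaller than that at the transition state of the hydroxymethyl member, 83%. And its length? C8-N4 at the transition state of the hydroxymethyl member, 2.06 Å, and that bond at the transition state of the ethyl member, 2.09 Å, are about the same.

Where do the two saddle points stand on the path? The transition state is late in both members.

Where does the step end? The reaction energy in electronic energy between the minima at the two ends of the path at ωB97M-V/def2-TZVP//B3LYP-D3(BJ)/def2-SVP in the gas phase for the hydroxymethyl member, 9.8 kcal/mol, is higher than that for the ethyl member, 7.8 kcal/mol.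

One further pair of barriers comes from the method used for the geometries. The ethyl member shows a 41.9 kcal/mol barrier in electronic energy above the minimum at the reactant end of the path at B3LYP-D3(BJ)/def2-SVP in the gas phase for the ethyl member. The hydroxymethyl member shows a 36.2 kcal/mol barrier in electronic energy above the minimum at the reactant end of the path at B3LYP-D3(BJ)/def2-SVP in the gas phase for the hydroxymethyl member.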